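`CC(C)(C)/[CH:6]=[CH:4]/[CH:8]=[CH:1]\[CH:7]=[C:5]=O`

The bonds to make and break here lie along the chain from C5 to C6 in `CC(C)(C)/[CH:6]=[CH:4]/[CH:8]=[CH:1]\[CH:7]=[C:5]=O>>CC(C)(C)[C@@H:6]1[CH:4]=[CH:8][CH:1]=[CH:7][C:5]1=O`. The step drawn here, read from left to right, is a six-electron ring closure of a dienylketene to a cyclohexa-2,4-dienone. On the left stands an open chain: C5 is the ketene carbon, doubly bonded to oxygen and to C7, and the chain runs on through C1, C8 and C4 to C6. C6 bears one hydrogen and a tert-butyl group. The C1-C8 double bond is drawn cis, with C7 and C4 on the same side of it; the C4-C6 double bond is drawn trans, with C8 and the tert-butyl group on opposite sides. On the right stands a ring of six carbons carrying a ketone and two double bonds. C5-C6 is the new bond, and it closes that ring. No bond is gone outright. C5-C7, C1-C8 and C4-C6 each drop to a single bond. C7-C1 and C8-C4 each rise to a double bond. In the product C5 is the ketone carbon, bonded to oxygen, C7 and C6. C6 there carries hydrogen, the tert-butyl group, C5 and C4, and it is drawn as a stereocentre with one configuration; the open chain has no stereocentre. Both levels are run on one set of geometries, from B3LYP-D3(BJ)/def2-SVP; by reaction energy is meant the difference between the reactant and the product, each at its lowest located minimum; all energies are electronic energies in the gas phase. At M06-2X/def2-TZVP this step's reaction energy is -22.4 kcal/mol; at ωB97M-V/def2-TZVP it is -24.6 kcal/mol, a shift of -2.2 kcal/mol. In this class, with 127 steps counted, the shift has its median at -2.3 kcal/mol; -3.1 kcal/mol to -1.8 kcal/mol holds eight of ten; this step, one of those counted, lies inside that span. For a further step of this class, its reaction energy at M06-2X/def2-TZVP less 2.3 kcal/mol stands for the one at ωB97M-V/def2-TZVP; 0.8 kcal/mol is the margin, as far as that span reaches from the median; the margin is on the shift between the two levels alone, not on how accurate either level is. For this step the rule yields -22.4 kcal/mol less 2.3 kcal/mol, that is -24.7 kcal/mol; at ωB97M-V/def2-TZVP the calculation gives -24.6 kcal/mol, a gap of 0.1 kcal/mol, inside the margin.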